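The bonds to be made in `[cH:4]1[cH:2][n:6][n:10][cH:3][n:5]1.CC(C)(C)OC(=O)[CH:7]=[CH2:8]>>CC(C)(C)OC(=O)[C@H:7]1[C@@H:3]2[N:10]=[N:6][C@@H:2]([CH:4]=[N:5]2)[CH2:8]1` are C2-C8 and C3-C7, and no bond is broken outright: every other change is a change of bond order. The ring of `[cH:4]1[cH:2][n:6][n:10][cH:3][n:5]1` runs C4, C2, N6, N10, C3, N5 and back to C4, so it holds three nitrogen atoms and three carbon atoms, each carbon with one hydrogen. C2 and C3 are the ring carbons that react: two atoms separate them on either path round the ring, N6 and N10 on one path, C4 and N5 on the other. The alkene of `[CH2:8]=[CH:7]C(=O)OC(C)(C)C` offers C7, which bears the ester group, and C8, the methylene end. C8 bonds to C2 and C7 bonds to C3, so the alkene spans the ring across those two positions, and C8-C7 drops to a single bond. C2 ends with four single bonds, to N6, C4, C8 and a hydrogen. C3 also ends with four, to N10, N5, C7 and a hydrogen. With these two carbons saturated, the double bonds left in the ring must lie between the remaining atoms: N6-N10 rises to a double bond and C4-N5 rises to a double bond, while C2-N6, N10-C3, C4-C2 and C3-N5 drop to single bonds. The product `CC(C)(C)OC(=O)[C@@H:7]1[CH2:8][C@@H:2]2[CH:4]=[N:5][C@H:3]1[N:10]=[N:6]2` is therefore a bicycle with C2 and C3 as bridgeheads and three two-atom bridges, N6-N10, C4-N5 and C8-C7; each pair of bridges closes a six-membered ring.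

Energies are electronic, at B3LYP-D3(BJ)/def2-SVP; the barrier is counted from the complex of the two partners; each number in a solvent rests on single points at the gas-phase geometries and is set against the gas phase; 0.5 kcal/mol or less counts as about the same. The calculation gives this step a barrier of 20.8 kcal/mol in the gas phase. The ester group on C7 is the only substituent on the reacting atoms. The conductor-like model lowers the barrier by 0.7 kcal/mol in acetonitrile and lowers it by 0.3 kcal/mol in toluene: the second counts as about the same as in the gas phase. The tert-butyl group of the ester is joined to its single-bonded oxygen. SMD leaves the barrier unchanged to the tenth of a kcal/mol in acetonitrile and raises it by 0.9 kcal/mol in toluene: the first counts as about the same as in the gas phase. The two continuum models part most for toluene: SMD gives a barrier 1.2 kcal/mol higher than the conductor-like model. Charges are IAO charges. The labelled atoms are the six ring atoms C4, C2, N6, N10, C3 and N5 and the two alkene carbons C7 and C8, and the bonds that change at them are C2-C8 and C3-C7, which form, C2-N6, N10-C3, C4-C2, C3-N5 and C8-C7, which drop to single bonds, and N6-N10 and C4-N5, which rise to double bonds. At the transition state the labelled atoms bear about as much charge, signs aside, as at the reactant end of the path. In every 100 steps computed alike whose labelled atoms bear about as much charge, signs aside, at the transition state, acetonitrile in the conductor-like model lowers the barrier in 48, raises it in 17 and leaves it about the same in 35: this step belongs to the 48 with the lower barrier; in SMD acetonitrile leaves this step's barrier about the same.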